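For the reaction `c1(ccc(NC(c2ccc(cc2)Cl)=O)cc1)OC(C)([C:8](=O)[O-:7])C.Fc1ccc(cc1)[CH2:3][Br:5]>>c1(ccc(C(Nc2ccc(OC(C)(C)[C:8](=O)[O:7][CH2:3]c3ccc(F)cc3)cc2)=O)cc1)Cl.[Br-:5]`, which bonds change, what does the transition state look like, and how large is the barrier?

In the substrate, `c1cc(ccc1OC([C:8]([O-:7])=O)(C)C)NC(c1ccc(Cl)cc1)=O`, O7 is a carboxylate oxygen with the formal negative charge, and it is bonded to C8. C8 is bonded to a carbon that bears two methyl groups and an aryloxy oxygen. In the fluorobenzyl bromide, `c1([CH2:3][Br:5])ccc(F)cc1`, C3 is a methylene carbon that bears Br5 and a benzene ring with fluorine para to it.

The change drawn is a displacement of halide from an alkyl halide by a carboxylate.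

As drawn, O7-C3 forms and C3-Br5 breaks. The products are an ester and bromide.

The forecaster reasoned that charge concentrated on the carboxylate would make it a reactive nucleophile. It judged that delocalisation over the two oxygens would make it weaker than an alkoxide. The forecaster expected some attraction between the anion and the benzylic and ring hydrogens to be given up at the transition state, and it thought this would add to the barrier. The forecaster expected the ring to help by conjugating with the developing p-like orbital at C3, and it expected bromide to be a good leaving group. For the geometry the forecaster expected a moderately stretched C3-Br5 bond at the saddle point, and it expected O7-C3 to be well beyond its final length.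

For comparison, the computation gives a C3-Br5 length of 1.98 Å at the reactant end of the path and O7-C3 measuring 1.46 Å at the product end of the path. Between these stands the transition state, with an O7-C3 separation of 2.06 Å and C3-Br5 at 2.44 Å in the transition state.

The guess of 2.07 Å for O7-C3 came out 0.01 Å too long.

The forecast of 2.33 Å for C3-Br5 was 0.11 Å too short.

GFN2-xTB yielded charges and Wiberg bond orders. That structure has a bond order of 0.28 for O7-C3 in the transition structure, a bond order of 0.51 for C3-Br5 and a bond order of 1.42 for C8-O7.

How is charge shared between the partners? The substrate has given up charge at the transition state, and the fluorobenzyl bromide has taken up charge at the transition state.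

Last, how high is the step?

The zero is the complex of the two partners, in gas-phase electronic energy, unless noted.

The energies and structures were taken from OrbMol v2, a neural network potential.

The calculation shows a barrier of 12.2 kcal/mol. One starting conformer underlies the barrier.

The blind guess of 11.0 kcal/mol for the barrier proved 1.2 kcal/mol too low. The potential imitates ωB97M-V/def2-TZVPD.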